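How high is the barrier of `COC(=O)Oc1cccc([C:3]#[N+:8][S-:5])c1.Br[C:9]#[CH:4]>>COC(=O)Oc1cccc(-[c:3]2[n:8][s:5][cH:4][c:9]2Br)c1`, and how far does that number differ from one setting to another?

Let us begin with the bonds, and take it slowly. Two new bonds have to be made, C3-C9 and S5-C4, and no bond has to break outright. Two bonds stay in place and change their character: C3-N8 and C9-C4 are triple bonds as drawn in the reactants and ring bonds as drawn in the product.

Now look at where those atoms sit. In `COC(=O)Oc1cccc([C:3]#[N+:8][S-:5])c1` a benzene ring carries two groups in a meta relation. One is the methyl carbonate group, and none of its bonds changes in this step. The other is a chain of three atoms: C3 is attached to the benzene ring and joined by a triple bond to N8, which has a formal positive charge, and N8 is joined to S5, which has a formal negative charge. The two ends of that chain are C3 and S5.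

The partner `[CH:4]#[C:9]Br` is much plainer: two carbons joined by a triple bond, with bromine on C9 and hydrogen on C4. Each end of the chain pairs with one of these carbons, C3 with C9 and S5 with C4.

Walk around the new ring of the product `COC(=O)Oc1cccc(-[c:3]2[n:8][s:5][cH:4][c:9]2Br)c1`: C3, N8, S5, C4, C9 and back to C3. That makes a five-membered ring with one nitrogen and one sulfur, and the formal charges of the chain are gone as drawn. The benzene ring stays on C3, the bromine stays on C9, and the hydrogen stays on C4, so the two substituted ring carbons are neighbours.

Energies are electronic, at B3LYP-D3(BJ)/def2-SVP; the barrier is counted from the complex of the two partners; each number in a solvent rests on single points at the gas-phase geometries and is set against the gas phase; 0.5 kcal/mol or less counts as about the same.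

For this saddle point the calculation gives a barrier of 16.4 kcal/mol in the gas phase.

In acetonitrile the conductor-like model raises the barrier by 0.2 kcal/mol and SMD leaves it unchanged to the tenth of a kcal/mol: both count as about the same as in the gas phase.

In toluene the conductor-like model leaves the barrier unchanged to the tenth of a kcal/mol and SMD raises it by 0.3 kcal/mol: both count as about the same as in the gas phase.

Between the two solvents in the conductor-like model the barrier differs by 0.2 kcal/mol, which counts as about the same.

The charges are IAO charges.

The labelled atoms are C3, N8 and S5 of the three-atom chain and C9 and C4 of the two-carbon partner, and at them C3-C9 and S5-C4 form and C3-N8 and C9-C4 change from triple bonds to ring bonds.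

The labelled atoms bear about as much charge, whatever its sign, at the transition state as at the reactant end of the path.

Take 100 steps computed alike whose labelled atoms bear about as much charge, signs aside, at the transition state: acetonitrile in the conductor-like model lowers the barrier in 46 of them, leaves it about the same in 36 and raises it in 18; this step is among the 36 with about the same barrier; in SMD acetonitrile leaves this step's barrier about the same.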